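`c1c(ccc(OC)c1)C1[CH2:7][N:5]([CH2:1]1)[C:2](=[O:4])[c:6]1c(N)c2c([s:3]1)nnc(c2C)C`

The answer starts at the carbonyl carbon C2, which carries oxygen O4, ring nitrogen N5 and aromatic carbon C6. N5 sits in a four-membered ring with the methylenes C1 and C7, and the far corner of that ring holds a methoxyphenyl group. C6 belongs to a five-membered ring with sulfur S3; the ring carbon next to C6 bears an amino group, and this ring is fused to a six-membered ring with two adjacent nitrogens and two methyl groups. The molecule is `c1c(ccc(OC)c1)C1[CH2:7][N:5]([CH2:1]1)[C:2](=[O:4])[c:6]1c(N)c2c([s:3]1)nnc(c2C)C`. The moving part is the bond C2-N5, and the carbonyl side turns about it against the four-membered ring. No bond forms or breaks: this is a rotation about the bond from carbon to nitrogen of a tertiary amide. The figures in this answer have one origin. Both geometries and energies stem from OrbMol v2, which is a neural network potential.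

The forecaster, shown only the drawing and the motion, took it for a simple half-turn of the amide plane and judged the two ends almost level in energy, with the methoxyphenyl-bearing carbon lying on the symmetry axis of the four-membered ring. The forecaster then reasoned that the small ring made the nitrogen easy to pyramidalise, leaving the twisted geometry relatively cheap. The electron-rich sulfur ring with its amino group also seemed to push density into the carbonyl and to compete with N5 for it, weakening the partial double bond further. The hydrogen bond from that amino group to O4 was thought to hold ring and carbonyl roughly coplanar, but as it survived through the rotation it was given little weight. With no surrounding medium in the gas phase to stabilise the polar planar amide, the forecaster looked for a still lower barrier. Little crowding was seen in the planar form, as the pinned-back methylenes sat clear of the aromatic ring and S3, and twisting was judged to release little. The forecaster settled on a barrier below that of ordinary dialkyl amides, with N5 pyramidalising and the axis stretching at the saddle.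

The calculation follows. The potential aims to copy ωB97M-V/def2-TZVPD. The energy comes first. Values are gas-phase electronic energy, measured from the starting form. The calculated path makes a climb of 11.0 kcal/mol to the saddle point. The path was followed from a single starting conformer. On the barrier the forecaster offered 12.5 kcal/mol, which is 1.5 kcal/mol too high. End minus start is 0.2 kcal/mol, too little to call one the lower. The drawing makes C7 and C1 equivalent: the two ends differ only in how the rest is folded. C7 and C1 trade places: C7 is on the side of O4 in the form it leaves, C1 in the form it reaches. At the saddle point C7 and C1 straddle the carbonyl plane and lean toward O4. Just one of the two ways over the top was calculated.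

Two torsions track the turn, one for each methylene. In the form it leaves the torsion O4-C2-N5-C1 is about 150°, at the transition state 52°, in the form it reaches about -15°. The dihedral angle O4-C2-N5-C7 runs from about 15° in the form it leaves to -52° in the transition structure and to about -150° in the form it reaches.

The carbonyl and its aromatic neighbour are read next. C2-O4 passes from 1.23 Å in the form it leaves to 1.22 Å at the saddle and to 1.23 Å in the form it reaches. C2-C6 is 1.44 Å at the saddle point, against 1.47 Å in the form it leaves and 1.47 Å in the form it reaches. At the saddle point the twist about C2-C6 (zero when flat) comes to about 0°; it is about 10° in the form it leaves and about 5° in the form it reaches. The angles around the ring nitrogen complete the geometry. In the form it leaves the sum of the three bond angles at N5 is 350°, at the saddle point about 320°, in the form it reaches 350°.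

The last part of the question concerns the axis itself. How long is it at each point? C2-N5 is 1.36 Å in the form it leaves, 1.43 Å in the transition structure and 1.36 Å in the form it reaches. The guess of 1.44 Å for the axis at the transition state was 0.01 Å too long.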